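Question: for the ring contraction `N[c:7]1[nH]c[cH:9][c:5](=[O:8])[cH:3]1>>N[C:7]1([CH:3]=[C:5]=[O:8])NC=[CH:9]1`, how high is the barrier, and by how much does it move when the level of theory is changed?

Start from the structures as drawn. The reactant `N[c:7]1[cH:3][c:5](=[O:8])[cH:9]c[nH]1` is a six-membered ring holding one nitrogen atom that bears a hydrogen. C7 carries the amino group and is bonded to that ring nitrogen and to C3. C3 links C7 to the carbonyl carbon C5, whose oxygen is O8. On its other side C5 is bonded to C9, a ring carbon that bears one hydrogen. The product `N[C:7]1([CH:3]=[C:5]=[O:8])[CH:9]=CN1` is a four-membered ring that contains C7, the nitrogen and C9. In it C7 keeps the amino group and holds a side chain made of C3, C5 and O8.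

From this comparison the bond changes can be read. C7-C9 forms, and this closes the small ring. C5-C9 breaks, and this releases C5 from the ring into the side chain. At the saddle point the reacting atoms form a ring of four atoms. One bond forms and one bond breaks in this single step.

What does it cost to reach the saddle point, and where does the product lie against the reactant? A convention is needed ahead of any energy: unless something else is named, an energy here is an electronic energy at B3LYP-D3(BJ)/def2-SVP in the gas phase, and a barrier is counted from the minimum at the reactant end of the path. The saddle point and the minima on both sides were optimised at B3LYP-D3(BJ)/def2-SVP, and every other level is a single point on those structures. For the climb the calculation finds a 92.4 kcal/mol barrier in electronic energy above the minimum at the reactant end of the path at B3LYP-D3(BJ)/def2-SVP in the gas phase. Between reactant and product it finds a 68.2 kcal/mol reaction energy in electronic energy between the minima at the two ends of the path at B3LYP-D3(BJ)/def2-SVP in the gas phase.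

How does each number change at the other levels? The closest relative by name comes next, with a 92.1 kcal/mol barrier in electronic energy above the minimum at the reactant end of the path at B3LYP/def2-SVP//B3LYP-D3(BJ)/def2-SVP in the gas phase. As for the shift, in electronic energy in the gas phase, the change from B3LYP-D3(BJ)/def2-SVP to B3LYP/def2-SVP//B3LYP-D3(BJ)/def2-SVP moves the barrier, counted from the minimum at the reactant end of the path, by 0.3 kcal/mol, which counts as about the same. The same level yields a 67.8 kcal/mol reaction energy in electronic energy between the minima at the two ends of the path at B3LYP/def2-SVP//B3LYP-D3(BJ)/def2-SVP in the gas phase.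

Next come the two levels with the other basis set. One of them has a 93.6 kcal/mol barrier in electronic energy above the minimum at the reactant end of the path at M06-2X/def2-TZVP//B3LYP-D3(BJ)/def2-SVP in the gas phase. Here, in electronic energy in the gas phase, the change from B3LYP-D3(BJ)/def2-SVP to M06-2X/def2-TZVP//B3LYP-D3(BJ)/def2-SVP raises the barrier, counted from the minimum at the reactant end of the path, by 1.2 kcal/mol. Its companion value is a 63.0 kcal/mol reaction energy in electronic energy between the minima at the two ends of the path at M06-2X/def2-TZVP//B3LYP-D3(BJ)/def2-SVP in the gas phase.

The remaining level has a 91.3 kcal/mol barrier in electronic energy above the minimum at the reactant end of the path at ωB97M-V/def2-TZVP//B3LYP-D3(BJ)/def2-SVP in the gas phase. Alongside it stands a 61.1 kcal/mol reaction energy in electronic energy between the minima at the two ends of the path at ωB97M-V/def2-TZVP//B3LYP-D3(BJ)/def2-SVP in the gas phase. Against the starting value, in electronic energy in the gas phase, the change from B3LYP-D3(BJ)/def2-SVP to ωB97M-V/def2-TZVP//B3LYP-D3(BJ)/def2-SVP lowers the barrier, counted from the minimum at the reactant end of the path, by 1.1 kcal/mol.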